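A: The step as drawn is `O=C(c1c(cc(OC=C(C)C)[c:6]c1OC[CH:1]=[CH2:5])OCC=C(C)C)/C=C/c1cccc2ccccc21>>C(=CCOc1cc([c:6]2[C@H:1]([CH2:5])COc2c1C(/C=C/c1c2c(cccc2)ccc1)=O)OC=C(C)C)(C)C`. Two bonds concern us. C1-C6 forms, and C5-C1 turns into a single bond. No bond is drawn as breaking.

B: What sits on those atoms?

A: C6 is the radical carbon of the aromatic ring. Its two ring neighbours each carry an ether oxygen, and one of those oxygens belongs to the allyl group. The ring carbon with the ketone stands next to the carbon of that allyl oxygen. C1 is the inner alkene carbon, joined to the methylene on oxygen, and C5 is the terminal alkene carbon.

B: And what is C5 in the product?

A: A methylene carbon with the unpaired electron, attached to the new ring through C1.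

This is a five-membered ring closure by an aryl radical on an allyl group.

B: The drawing settles which alkene carbon meets C6. It leaves open how close the two carbons are at the transition state, how much the alkene bond has changed there, and what the step costs. How far apart are C1 and C6?

A: The computed structure has C1-C6 of length 2.33 Å at the transition state, set beside C1-C6 measuring 1.52 Å at the path's end.

B: And C5-C1, across all three structures?

A: The calculation returns C5-C1 measuring 1.32 Å at the reactant end of the path, a C5-C1 distance of 1.34 Å at the transition state and a C5-C1 distance of 1.48 Å in the path's last minimum.

B: How high is the barrier?

A: For the energies, the measure is gas-phase electronic energy, from the starting minimum. The neural network potential OrbMol v2 yielded both energies and geometries. This step has a barrier that comes to 2.2 kcal/mol. The barrier is that of one initial conformer.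

B: And the energy of the whole step?

A: This step carries a reaction energy that comes to -34.6 kcal/mol between the minima at either end. The potential was fitted to ωB97M-V with def2-TZVPD.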